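Which bonds have to be made and broken in `C[SiH2:7][O:5]/[CH:9]=[CH:4]\[C:8](C)=[O:3]>>C[SiH2:7][O:3]/[C:8](C)=[CH:4]\[CH:9]=[O:5]`? The step drawn here, read from left to right, is a 1,5-shift of a silyl group between the two oxygens of a silyl enol ether of a 1,3-dicarbonyl compound. You can answer from the two bonds to silicon: O3-Si7 forms and O5-Si7 breaks.

Now take the reactant, `C[SiH2:7][O:5]/[CH:9]=[CH:4]\[C:8](C)=[O:3]`. What do you have here? One end of the molecule is a silyl enol ether and the other is a methyl ketone. Besides O5, Si7 carries a methyl group and two hydrogens. O5 is joined to C9, and C9 carries one hydrogen. C9 is double-bonded to C4, which also carries one hydrogen. C4 is joined by a single bond to C8, and C8 carries a methyl group and is double-bonded to O3. As drawn, O5 and C8 stand cis across the double bond between C9 and C4.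

Where does Si7 go? It goes to O3, at the other end of the chain O5, C9, C4, C8, O3. Are the two oxygens alike? Look at their neighbours: O5 is on a carbon bearing a hydrogen, and O3 is on a carbon bearing a methyl group. What happens along the chain? The double bonds trade places: C8-C4 rises to a double bond, C9-O5 rises to a double bond, O3-C8 drops to a single bond, and C4-C9 drops to a single bond. No bond to a methyl group or to a hydrogen changes.

What is new in the product, `C[SiH2:7][O:3]/[C:8](C)=[CH:4]\[CH:9]=[O:5]`? O3 now bears the silyl group, C8 is an enol ether carbon that keeps its methyl group, and C9 is an aldehyde carbon with O5 as its carbonyl oxygen. As drawn, O3 and C9 stand cis across the new double bond.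

Counted from the reactant at its lowest located minimum: electronic energies, gas phase, geometries from B3LYP-D3(BJ)/def2-SVP throughout. Between B3LYP-D3(BJ)/def2-SVP and ωB97M-V/def2-TZVP this step's barrier moves by -0.1 kcal/mol: from 6.0 kcal/mol to 5.9 kcal/mol. For that change the class's median is +0.1 kcal/mol over 49 steps computed alike; eight of ten lie between -0.5 kcal/mol and +0.5 kcal/mol; this step lies inside that span. Between B3LYP-D3(BJ)/def2-SVP and ωB97M-V/def2-TZVP the class's median move is small, +0.1 kcal/mol: on a next step of this class computed alike it is the allowance that counts: 0.6 kcal/mol around the barrier at B3LYP-D3(BJ)/def2-SVP with the median added, as in eight of ten or more of these steps. On this step itself 6.0 kcal/mol with the median added gives 6.1 kcal/mol, 0.2 kcal/mol from the 5.9 kcal/mol at ωB97M-V/def2-TZVP: within that allowance.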